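Let us put on the board what the forecaster could see, and what it could not. It had the two drawings, `CNC(=O)CO` on the left, `C/N=C1\O[C@H]1O` and `[H][H]` on the right, the list of bonds that change, the level and the medium. It had no number of any kind.

With labels the step is `C[NH:3][C:8](=[O:4])[CH2:7]O>>C/[N:3]=[C:8]1\[O:4][C@H:7]1O.[H][H]`. N3 carries H3 and a methyl group. C8 is the carbonyl carbon, with O4 on it, and C7 next door carries H7 and a hydroxyl group. N3-H3 breaks and C7-H7 breaks. H3-H7 forms, and that gives the hydrogen molecule. O4-C7 forms, so C8, O4 and C7 make up a ring of three atoms in the product. C8-O4 drops to a single bond and N3-C8 rises to a double bond. The reacting atoms at the saddle point are joined in a ring of six atoms.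

Now the reasoning from the structures alone. The forecaster reasoned that all these changes are packed into one transition state. It thought that two of them should be costly on their own account. In the forecaster's view the loss of two bonds to hydrogen would be poorly repaid by the hydrogen molecule. The forecaster judged that a small ring with an imine hanging off it would be an expensive thing to build. The hydroxyl group and the methyl group were expected to give no real help. The forecaster concluded that the product would lie high above the reactant, and that the transition state should therefore be both very high and product-like. For the geometry it expected the bond between the two hydrogens to be almost finished at the saddle point. The forecaster assumed that ring closure would trail the hydrogen transfer, so the oxygen-carbon contact should still be long there.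

We turn to the calculation, geometry before energy. The breaking bonds start from an N3-H3 distance of 1.01 Å at the reactant end of the path and a C7-H7 distance of 1.11 Å. At the saddle point the optimised structure has an N3-H3 distance of 1.62 Å at the transition state and a C7-H7 distance of 1.92 Å. Between the two hydrogens we find an H3-H7 distance of 0.87 Å, on the way to an H3-H7 distance of 0.76 Å at the product end of the path. The blind forecast of 0.95 Å for H3-H7 at the transition state came out 0.08 Å too long, which counts as a hit. For the ring bond the same structure shows an O4-C7 distance of 2.17 Å, against an O4-C7 distance of 1.53 Å at the product end of the path. On this distance, the blind forecast of 1.95 Å for O4-C7 at the transition state came out 0.22 Å too short.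

How far has each bond come? A word on terms: by bond order is meant the Wiberg bond order in the IAO basis, by charge the IAO charge, at B3LYP-D3(BJ)/def2-SVP. Of the two bonds to hydrogen, C7-H7 stands at 82% of its change in bond order at the transition state, and N3-H3 stands at 77% of its change in bond order. For the new bonds, H3-H7 stands at 68% of its change in bond order, while O4-C7 stands at 25% of its change in bond order. Over the whole set, on average the four forming and breaking bonds stand at 63% of their change in bond order. As to where the saddle point lies, the blind forecast that the transition state would be late holds: this is a late transition state.

That leaves the height. Our convention: energies are given in electronic energy at M06-2X/def2-TZVP//B3LYP-D3(BJ)/def2-SVP in the gas phase, unless something else is named, and a barrier is counted from the minimum at the reactant end of the path. The two ends of the path are separated by a 68.4 kcal/mol reaction energy in electronic energy between the minima at the two ends of the path at M06-2X/def2-TZVP//B3LYP-D3(BJ)/def2-SVP in the gas phase. Across the functionals, with the saddle point and the minima on both sides kept as optimised at B3LYP-D3(BJ)/def2-SVP, the barrier in electronic energy above the minimum at the reactant end of the path in the gas phase comes to 89.9 kcal/mol at B3LYP-D3(BJ)/def2-SVP, 95.0 kcal/mol at ωB97M-V/def2-TZVP and 97.2 kcal/mol at M06-2X/def2-TZVP. Set against that last value, the blind forecast of 92.0 kcal/mol for the barrier in electronic energy above the minimum at the reactant end of the path at M06-2X/def2-TZVP//B3LYP-D3(BJ)/def2-SVP in the gas phase came out 5.2 kcal/mol too low.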